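A: Look at `[CH:4](=[CH2:2])COc1[c:3]c(cc(O)c1O)-c1nnc(n1-c1ccccc1)SCC(=O)O>>OC(=O)CSc1n(c(nn1)-c1[c:3]2c(OC[CH:4][CH2:2]2)c(O)c(c1)O)-c1ccccc1`. C3 is the radical carbon of the benzene ring. One of its ring neighbours carries the triazole ring, and the other carries the oxygen of the allyl group.

B: And the alkene?

A: C2 is its terminal carbon, with no substituent. C4 is its inner carbon, bonded to the methylene group next to that oxygen.

B: Which alkene carbon does C3 bond to as drawn?

A: C2. So C2-C3 forms and C2-C4 drops to a single bond. C4 keeps its bond to the methylene group and carries the radical in the product.

B: What do we call this step?

A: In kind, the step is a closure of a six-membered ring by an aryl radical onto an allyl group.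

B: How far apart are C2 and C3 at the transition state, and how long is the alkene bond in that structure?

A: The optimised structure shows C2-C3 measuring 2.36 Å at the saddle, with C2-C4 measuring 1.34 Å in the transition state.

B: What do the two flanking structures show for these bonds?

A: The open form shows C2-C4 at 1.32 Å in the path's first minimum. The closed ring carries C2-C3 at 1.51 Å at the path's product end, with C2-C4 measuring 1.48 Å at the path's end.

B: Now the energies. How large is the barrier, and where does the step finish?

A: For the energies, the zero is the reactant-side minimum, with gas-phase free energy (1 atm, 298 K, low modes after Grimme). A neural network potential named OrbMol v2 produced energies and coordinates. The calculation shows a barrier of 5.4 kcal/mol. The ring closure comes out with a -40.2 kcal/mol reaction energy, between the minima at either end. The barrier comes from one starting conformer. The potential approximates ωB97M-V with def2-TZVPD.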